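Begin with what the forecaster could see, and what not. It saw two reactants, `[H]/[N:7]=[CH:4]/C` and `C/[CH:3]=[C:5](\C)N`, and one product, `C[CH:4]1[NH:7][C:5](C)(N)[CH:3]1C`. It was told which bonds change. It saw no number of the calculation.

What do you read off the drawings yourself? C4 and N7 share a double bond in one reactant, and C3 and C5 share a double bond in the other. C5 carries an amino group and a methyl group. In the product the four labelled atoms make up a four-membered ring. C3-C4 forms and C5-N7 forms. C5-C3 drops to a single bond, and C4-N7 drops to a single bond.

Now the forecast. The forecaster reasoned that the amino group on C5 pushes electrons toward C3. It reasoned that C3 would attack C4 as a nucleophile attacks an electrophile. C3-C4 was therefore expected to be close to complete at the saddle point. The forecaster pictured N7 curling round to face C5 across a gap that would still be long.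

How high did it think the barrier would be? The forecaster argued that separated charges would get no help from surroundings in a gas. It judged the nitrogen-containing partner to be unactivated. It also thought that a four-membered ring closing in this manner would lack a favourable orbital arrangement. The forecaster assumed that the amino group, and the attraction between the developing charges, would take something off.

Where did it place the transition state? The forecaster thought the matter could be argued either way. It reasoned that one bond would be as good as made and that both fragments would be heavily deformed and polarised. It concluded that the transition state would be late.

The saddle point and the energies are the RGD1 data set's: electronic energies at B3LYP-D3/TZVP in the gas phase, each side as the set optimised it, each molecule on its own. The set assigned the saddle point to this reaction with a trained classifier and reports no path followed from it at a DFT level. Bond orders (Wiberg, IAO basis) and IAO charges are ours, at B3LYP-D3(BJ)/def2-SVP on the set's geometries.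

Take the lengths one at a time. The optimised saddle point has C3-C4 at 1.85 Å at the transition state. On this carbon-carbon distance: the forecast of 1.62 Å for C3-C4 is 0.23 Å shorter than the calculated value. The other closing contact is C5-N7 at 2.40 Å. The forecast of 2.35 Å for C5-N7 is 0.05 Å shorter than the calculated value and counts as a hit.

How far has each bond come? In bond-order terms, C3-C4 stands at 62% of its change in bond order, and C5-N7 stands at 14% of its change in bond order. Across the pair, on average the two forming bonds stand at 38% of their change in bond order. As to the position of the saddle point, the blind forecast that the transition state would be late does not hold: the saddle point is early.

Now the energies. Between the two sides the calculation gives a -6.3 kcal/mol reaction energy. For the way back there is a reverse barrier above the product that comes to 55.6 kcal/mol. And how high is the forward climb? The computed saddle point corresponds to a barrier of 49.3 kcal/mol above the separate reactants. For that height, the blind forecast of 37.0 kcal/mol for the barrier lies 12.3 kcal/mol under the calculated value.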